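`FC(F)(F)c1cccc(/[CH:8]=[S+:7]/[O-:2])c1.FC(F)(F)[C:3]#[CH:5]`

The ring in which the bonds change has five atoms, C8, S7, O2, C3 and C5, in the reaction `FC(F)(F)c1cccc(/[CH:8]=[S+:7]/[O-:2])c1.FC(F)(F)[C:3]#[CH:5]>>FC(F)(F)c1cccc([C@H:8]2[S:7][O:2][C:3](C(F)(F)F)=[CH:5]2)c1`. On the left, C8 carries a hydrogen and a benzene ring, and that ring bears a trifluoromethyl group meta to C8. C8 is double-bonded to S7, which carries a formal positive charge, and O2 on S7 carries a formal negative charge. C8, S7 and O2 thus make a three-atom unit with C8 and O2 at its ends. The partner has a triple bond C5-C3, with a hydrogen on C5 and a second trifluoromethyl group on C3.

In the drawn product the five atoms form a closed ring, and the formal charges are gone. Two bonds form, C8-C5 and O2-C3. C8-S7 drops to a single bond, and the triple bond C5-C3 stands as a double bond in the ring. The drawing fixes the pairing of atoms: C3, with its trifluoromethyl group, is bonded to O2, and C5, with its hydrogen, to C8. C8 is drawn with a defined configuration. This discussion treats that one pairing alone.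

The step drawn here, read from left to right, is a 1,3-dipolar cycloaddition of a sulfine (a thiocarbonyl oxide) to an alkyne. What follows is electronic energy at B3LYP-D3(BJ)/def2-SVP in the gas phase wherever nothing else is named, with each barrier counted from the complex of the two partners. The bond orders are of Wiberg's kind, in the IAO basis. The path runs in one stage.

The pairs to watch are C8 with C5 and O2 with C3. At 25% of the stretch of the path in which the bonds change the electronic energy at B3LYP-D3(BJ)/def2-SVP in the gas phase is 11.2 kcal/mol above the complex of the two partners, with C8-C5 at 2.40 Å (bond order 0.17), O2-C3 at 2.24 Å (0.17).

Where does the transition state lie? The transition state comes at 39% of the stretch of the path in which the bonds change.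

How high is the barrier there? The calculation gives a barrier in electronic energy above the complex of the two partners at B3LYP-D3(BJ)/def2-SVP in the gas phase that comes to 13.0 kcal/mol. Beside it stands a barrier in electronic energy above the complex of the two partners at ωB97M-V/def2-TZVP//B3LYP-D3(BJ)/def2-SVP in the gas phase that comes to 19.8 kcal/mol.

How far have the bond changes come at the transition state? Judged by how far the bond changes have come at the transition state, 29% on average (under 40% early, over 60% late), the transition state is early; the per cent of the stretch says where it lies on the way, which is another measure.

The same pairs, C8 with C5 and O2 with C3, are the ones to read on the other side of the transition state. At 76% of the stretch of the path in which the bonds change the electronic energy at B3LYP-D3(BJ)/def2-SVP in the gas phase is 14.7 kcal/mol below the complex of the two partners, with C8-C5 at 1.84 Å (bond order 0.83), O2-C3 at 1.67 Å (0.82). At 76% of that stretch the path is not yet at its end: the energy there lies 46.8 kcal/mol above the minimum at the product end of the path. The step has a reaction energy in electronic energy between the minima at the two ends of the path at B3LYP-D3(BJ)/def2-SVP in the gas phase that comes to -61.5 kcal/mol. Oxidised sulfur needs a larger basis than def2-SVP. With the geometries unchanged, a better level, ωB97M-V/def2-TZVP, gives this step a reaction energy of -53.8 kcal/mol.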